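Question: which bonds does the step `C[C:6]#[N+:3][O-:2].CO[C@@H](C)[CH:5]=[O:8]>>CO[C@@H](C)[C@H:5]1[O:2][N:3]=[C:6](C)[O:8]1` make and break, and what stands at its reacting atoms on each side?

The step drawn here, read from left to right, is a 1,3-dipolar cycloaddition of a nitrile oxide to a carbonyl group.

C6-O8 and O2-C5 have to be made: these two bonds form, and no pair of atoms bonded on the left stands apart on the right. Two multiple bonds change as drawn. O8-C5 drops to a single bond, and C6-N3, drawn triple on the left, is drawn double on the right.

The left side holds two molecules. In the nitrile oxide `C[C:6]#[N+:3][O-:2]`, C6 carries a methyl group and is triply bonded to N3, which has a formal positive charge; N3 is joined to O2, which has a formal negative charge. The other molecule, `CO[C@@H](C)[CH:5]=[O:8]`, is an aldehyde: C5 carries one hydrogen and the double-bonded O8, and its remaining substituent is a carbon bearing a methoxy group, a methyl group and a hydrogen. The right side holds one molecule, `CO[C@@H](C)[C@H:5]1[O:2][N:3]=[C:6](C)[O:8]1`, with a five-membered ring of C5, O2, N3, C6 and O8 and no formal charges. In this ring C5 carries both oxygens, its hydrogen and the methoxy-bearing side chain, and its configuration is drawn as defined; C6 carries the methyl group, O8 and the double bond to N3.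

The energies are electronic, in the gas phase; reaction energies are differences between the separate, relaxed molecules of the two sides; both levels are run on one set of geometries, from B3LYP-D3(BJ)/def2-SVP. This step's reaction energy reads -36.0 kcal/mol at B3LYP-D3(BJ)/def2-SVP and -32.1 kcal/mol at B3LYP-D3(BJ)/def2-TZVP; the shift is +3.9 kcal/mol. For this class (73 counted steps), the same change of level shifts the reaction energy by +3.9 kcal/mol in the median, by +2.8 kcal/mol to +4.9 kcal/mol in eight of ten; among those counted, this step lies inside that span. With a further step of this class in hand, the reaction energy at B3LYP-D3(BJ)/def2-TZVP is estimated as the one at B3LYP-D3(BJ)/def2-SVP plus 3.9 kcal/mol, allowing 1.1 kcal/mol, that span's farthest reach from its median; the margin is on the shift between the two levels alone, not on how accurate either level is. On this step -36.0 kcal/mol plus 3.9 kcal/mol gives -32.1 kcal/mol, which is the value computed at B3LYP-D3(BJ)/def2-TZVP to the tenth. On the same geometries the more reliable ωB97M-V/def2-TZVP gives this step a reaction energy of -42.8 kcal/mol.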